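As drawn, the reactant `CC(=O)N/[CH:4]=[CH:2]/[O:9][CH2:7]/[CH:6]=[CH:1]\C` carries an acetamido group on C4, one end of the double bond C4-C2. C2 is bonded to the ether oxygen O9, and O9 is bonded to the methylene carbon C7. C7 is joined to C6, and the double bond C6-C1 ends in a carbon that bears a methyl group. The six atoms C4, C2, O9, C7, C6 and C1 thus make an unbroken chain with C4 and C1 at its ends. In the product `CC(=O)N[C@@H:4]([C@@H:1](C)[CH:6]=[CH2:7])[CH:2]=[O:9]` the ends are joined: C4-C1 forms, and O9-C7 breaks. Around them, C2-O9 rises to a double bond and becomes the aldehyde group, C7-C6 rises to a double bond and becomes a terminal vinyl group, while C4-C2 drops to a single bond and C6-C1 drops to a single bond. At the transition state the reacting atoms form a ring of six atoms in a chair shape.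

A forecaster who saw only these structures reasoned as follows. The forecaster judged the barrier of an acyclic ether of this kind to be moderate. It reasoned that donation from the acetamido nitrogen into the vinyl ether should bring the barrier somewhat below that of the unsubstituted parent. The forecaster thought the carbon-oxygen bond the weaker of the two, so it expected that bond to be stretched further at the saddle point than the new carbon-carbon bond would be closed, with breaking running ahead of forming. The forecaster argued that the gain of a carbonyl group should make the reaction strongly downhill, and it therefore expected an early transition state. It also expected a single stage, with no intermediate and no shoulder on the way.

Following the path from the reactant end requires some conventions. For the energies, the level is B3LYP-D3(BJ)/def2-SVP in the gas phase and the energies are given in electronic energy, unless something else is named; a barrier is counted from the minimum at the reactant end of the path. For the bonds, the bond orders are of Wiberg's kind, in the IAO basis.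

The place to look at is the top of the profile, where both O9-C7 and C4-C1 are partial bonds within the chair: 39% into the stretch of the path in which the bonds change, the electronic energy at B3LYP-D3(BJ)/def2-SVP in the gas phase stands at 21.3 kcal/mol above the minimum at the reactant end of the path; C4-C1 is 2.47 Å long (bond order 0.24), O9-C7 is 2.03 Å long (0.36). As for the saddle point, the transition state lies at 39% of the stretch of the path in which the bonds change. For its height the calculation gives a barrier of 21.3 kcal/mol in electronic energy above the minimum at the reactant end of the path at B3LYP-D3(BJ)/def2-SVP in the gas phase. A single-point energy on the same geometry yields a barrier of 28.4 kcal/mol in electronic energy above the minimum at the reactant end of the path at ωB97M-V/def2-TZVP//B3LYP-D3(BJ)/def2-SVP in the gas phase. On the height, the blind forecast of 27.0 kcal/mol for the barrier in electronic energy above the minimum at the reactant end of the path at B3LYP-D3(BJ)/def2-SVP in the gas phase was 5.7 kcal/mol too high.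

How far do the two bonds stand from each other at this point? In terms of progress, at the transition state, C4-C1 is less advanced than O9-C7. Regarding the location of the saddle point, the blind forecast that the transition state would be early does not hold: judged by how far the bond changes have come, the transition state is central.

Beyond the top, what deserves attention is the distance between the two chain ends and what remains between oxygen and methylene carbon: 74% into the stretch of the path in which the bonds change, the electronic energy at B3LYP-D3(BJ)/def2-SVP in the gas phase stands at 12.2 kcal/mol above the minimum at the reactant end of the path; C4-C1 is 2.04 Å long (bond order 0.61), O9-C7 is 2.39 Å long (0.08).

The sequence over the whole path can be read from the midpoints of the two changes. For the ether bond, O9-C7 reaches half of its change at 32% of the stretch of the path in which the bonds change. For the carbon-carbon bond, C4-C1 reaches half of its change at 62% of that stretch. The blind forecast that O9-C7 would change before C4-C1 along the path holds: along the path C4-C1 lags behind O9-C7. As to the number of stages, the forecast that the path would run in one stage holds: along the path the bonds change in one stage.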